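At the reactant end of the path two molecules lie side by side with every bond still as drawn: `COC(=O)[N-:9][N+:6](C)=[CH2:2]` and `C[CH:7]=[CH2:1]`. In the former, the methylene carbon C2 is doubly bonded to N6, which carries a formal positive charge and a methyl group, and N6 is joined to N9, which carries the formal negative charge and the carbamate group. In the latter, the terminal carbon C1 is doubly bonded to C7, the carbon that bears the methyl group. The product `COC(=O)[N:9]1[N:6](C)[CH2:2][CH2:1][C@H:7]1C` is a five-membered ring made of two nitrogen and three carbon atoms. Comparing the drawings gives the list of changes. C2-C1 forms, and N9-C7 forms. C2-N6 drops to a single bond, and C1-C7 drops to a single bond. The transition state has the exo shape.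

Several things remain open. How high is the barrier? Where on the path does the transition state lie? How far has each of the two new bonds come at a given point?

Two conventions are needed for what comes next: the bond orders are of Wiberg's kind, in the IAO basis and the charges are IAO charges, and what follows is electronic energy at B3LYP-D3(BJ)/def2-SVP in the gas phase wherever nothing else is named, with each barrier counted from the complex of the two partners.

The thing to look at near the reactant end is the pair of gaps that separate the ends of the three-atom unit from the two alkene carbons. In the calculation, 1% into the stretch of the path in which the bonds change, the electronic energy at B3LYP-D3(BJ)/def2-SVP in the gas phase stands at 1.5 kcal/mol above the complex of the two partners; C2-C1 is 2.87 Å long (bond order 0.06), N9-C7 is 2.71 Å long (0.05).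

The next matter is the top of the energy profile. Its position is located directly: the transition state comes at 42% of the stretch of the path in which the bonds change, and judged by how far the bond changes have come, the transition state is early. At that place the two contacts can be read again: 42% into the stretch of the path in which the bonds change, the electronic energy at B3LYP-D3(BJ)/def2-SVP in the gas phase stands at 6.1 kcal/mol above the complex of the two partners; C2-C1 is 2.25 Å long (bond order 0.33), N9-C7 is 2.33 Å long (0.24). As for the number of stages, the path has a single stage.

Each new bond has its own midpoint on the path. For the carbon-carbon contact, C2-C1 reaches half of its change at 51% of the stretch of the path in which the bonds change. For the nitrogen-carbon contact, N9-C7 reaches half of its change at 62% of that stretch.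

Beyond both midpoints the ring is the thing to inspect, again through the two new bonds and the energy. The computed path shows that 73% into the stretch of the path in which the bonds change, the electronic energy at B3LYP-D3(BJ)/def2-SVP in the gas phase stands at 10.5 kcal/mol below the complex of the two partners; C2-C1 is 1.72 Å long (bond order 0.85), N9-C7 is 2.03 Å long (0.60).

What remains is the height of the climb itself. The geometry level yields a barrier of 6.1 kcal/mol in electronic energy above the complex of the two partners at B3LYP-D3(BJ)/def2-SVP in the gas phase. On the same geometries the second functional gives a barrier of 9.8 kcal/mol in electronic energy above the complex of the two partners at ωB97M-V/def2-TZVP//B3LYP-D3(BJ)/def2-SVP in the gas phase.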